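In `C[C@@]1(CO)C[C@:4]2(C)[N:6]=[CH:8][C@H:3]1[N:2]=[N:1]2>>C[C@@]1(CO)C[C:4](C)=[N:6][CH:8]=[CH:3]1.[N:2]#[N:1]` the bonds to break are C4-N1 and N2-C3, and the other four changes are changes of bond order. As drawn, from left to right, this step is a retro-Diels-Alder loss of dinitrogen from the bicyclic adduct of an azine and an alkene. The reactant, `C[C@@:4]12C[C@@](C)(CO)[C@@H:3]([CH:8]=[N:6]1)[N:2]=[N:1]2`, has two bridgehead atoms, C4 and C3, joined by three bridges of two atoms each. One bridge is N1 and N2, held by a double bond, with N1 on C4 and N2 on C3. Another is N6 and C8, also held by a double bond, with N6 on C4 and C8 on C3. The third is a methylene group on C4 and a quaternary carbon on C3. Any two bridges make a six-membered ring with the bridgeheads, so the drawn reactant holds three such rings. Outside the bridges, C4 carries a methyl group, and C3 and C8 carry one hydrogen each. The quaternary carbon carries a methyl group and a hydroxymethyl group, and no bond to it changes. In the one step drawn, C4-N1 breaks, N2-C3 breaks and N1-N2 rises to a triple bond, which gives dinitrogen, `N#N`. In the same step C4-N6 rises to a double bond, C8-N6 drops to a single bond and C3-C8 rises to a double bond. No atoms that were apart become bonded. The ring left in `C[C:4]1=[N:6][CH:8]=[CH:3][C@](C)(CO)C1` holds six atoms: C4, N6, C8, C3, the quaternary carbon and the methylene group. C4 keeps its methyl group, while C3 and C8 each keep their hydrogen. Both barriers count from the reactant at its lowest located minimum, at B3LYP-D3(BJ)/def2-SVP, with geometries and harmonic frequencies of that level, as an ideal gas at 298.15 K and 1 atm; in this class one molecule passes through the saddle point. A Gibbs free energy of activation adds to the electronic barrier the changes in zero-point energy, thermal enthalpy and, times minus the temperature, entropy. This reaction's barrier: 5.9 kcal/mol in electronic energy, 4.1 kcal/mol in free energy; the correction is -1.8 kcal/mol. By itself the entropy term is -0.2 kcal/mol: on one molecule's way to the saddle point, translation and nearly all rotation stay as they were. 214 reactions counted for the class: a median correction of -2.2 kcal/mol, four in five between -2.4 kcal/mol and -1.9 kcal/mol; here it lies over that range. Among these reactions a correction of -2.2 kcal/mol brought the electronic barrier to the one in free energy, within a margin of 0.3 kcal/mol, in at least four cases in five. 5.9 kcal/mol less 2.2 kcal/mol leaves 3.7 kcal/mol; computed: 4.1 kcal/mol; the gap, 0.4 kcal/mol, lies outside the margin.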